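Notes to self on one step, written so I can rerun the thinking later. The forecaster had the two structures, the bonds that change, the level and the medium, and it had no number from the calculation. All of its thinking started from this drawing: `COc1ccc([C:3](=[CH2:1])[CH2:4][S@:7](C)=[O:5])cc1>>COc1ccc([C:3]([CH2:1][O:5][S:7]C)=[CH2:4])cc1`.

Reading the drawing first. C1 is the terminal methylene, double-bonded to C3. C3 carries the aryl ring, with its methoxy group para to the chain, and C3 is also bonded to C4, the methylene that holds sulfur. S7 bears a methyl group and O5. On the right side O5 sits on C1 and stays on S7, C4 is the new terminal methylene, and the double bond stands between C3 and C4. So C1-O5 forms and C4-S7 breaks. C1-C3 drops to a single bond, C3-C4 rises to a double bond, and S7-O5 drops to a single bond. The aryl ring and the methyl on sulfur stay as drawn. At the transition state the reacting atoms C1, C3, C4, S7 and O5 form a ring of five atoms.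

As drawn, from left to right, this step is a [2,3]-sigmatropic rearrangement of an allylic sulfoxide or selenoxide (the Mislow-Evans type).

Next, the reasoning from the structures alone. The forecaster pictured one cyclic event with no intermediate along the way. It reasoned that the oxygen on sulfur was already nucleophilic and that reaching C1 should be easy enough. The forecaster argued that the main cost should lie in stretching C4-S7 and bending the chain into the ring. The forecaster judged the height of the barrier from that cost. The forming C1-O5 should stand clearly beyond a normal single bond at the transition state. C4-S7 should be stretched as well and should be the longer of the two distances. The forecaster reasoned that a product above the reactant in electronic energy would push the transition state toward the product side. The ring should still be roughly symmetric in its progress, so the forecaster concluded that the position would be central.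

Now the calculation. The saddle point has a single imaginary frequency of 283i cm-1. For the breaking bond the calculation has C4-S7 measuring 1.89 Å at the reactant end of the path. Next comes C4-S7 measuring 2.47 Å at the transition state. The forecast of 2.45 Å for C4-S7 turned out 0.02 Å too short, which counts as a hit.

The new bond appears in the product with C1-O5 measuring 1.44 Å at the product end of the path. The same bond shows C1-O5 measuring 2.07 Å at the transition state. The forecast of 2.05 Å for C1-O5 turned out 0.02 Å too short, which counts as a hit.

Now the look of the transition state, and a convention goes first: by bond order is meant the Wiberg bond order in the IAO basis, by charge the IAO charge, at B3LYP-D3(BJ)/def2-SVP. The two bonds in play carry a bond order of 0.36 for C1-O5 at the transition state and a bond order of 0.36 for C4-S7. Around the chain the calculation has a bond order of 1.43 for C1-C3, a bond order of 1.42 for C3-C4 and a bond order of 1.16 for S7-O5. C1-O5 has made 36% of its change in bond order, and C4-S7 has made 56% of its change in bond order. At the transition state, C4-S7 is further along than C1-O5. On average the two forming and breaking bonds stand at 46% of their change in bond order at the transition state, and the calculation assigns a synchronicity of 0.79 at the transition state. The blind forecast that the transition state would be central holds: the transition state is central.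

Two further views of the same structure are worth keeping. The motion along the path splits this way: C1-O5 makes up 71% of the stretching of the two forming and breaking bonds in the imaginary mode, and C4-S7 makes up 29% of the stretching of the two forming and breaking bonds in the imaginary mode. On sulfur the calculation has S7 with a charge of 1.03 e at the reactant end of the path and S7 with a charge of 0.67 e at the transition state. On the oxygen the same two points give O5 with a charge of -0.87 e at the reactant end of the path and O5 with a charge of -0.69 e at the transition state.

Energies come last in these notes. Energies are given in electronic energy at ωB97M-V/def2-TZVP//B3LYP-D3(BJ)/def2-SVP in the gas phase and a barrier is counted from the reactant at its lowest located minimum, unless something else is named. For the step as a whole the calculation has a reaction energy of 0.5 kcal/mol between the reactant and the product, each at its lowest located minimum, in electronic energy at ωB97M-V/def2-TZVP//B3LYP-D3(BJ)/def2-SVP in the gas phase.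

The barrier, counted from the reactant at its lowest located minimum, rises by 1.1 kcal/mol on the way from the gas phase into the SMD (solvation model based on density) continuum model of toluene, at B3LYP-D3(BJ)/def2-SVP, in electronic energy. The barrier, counted from the reactant at its lowest located minimum, rises by 2.7 kcal/mol on the way from the gas phase into the SMD (solvation model based on density) continuum model of acetonitrile, at B3LYP-D3(BJ)/def2-SVP, in electronic energy.

Finally the height of the barrier across the levels. The barrier in electronic energy above the reactant at its lowest located minimum in the gas phase, always with the saddle point and the minima on both sides as optimised at B3LYP-D3(BJ)/def2-SVP, comes to 12.6 kcal/mol at B3LYP-D3(BJ)/def2-SVP, 14.2 kcal/mol at B3LYP-D3(BJ)/6-31G(d), 24.9 kcal/mol at M06-2X/def2-TZVP, 22.9 kcal/mol at PBE0-D3(BJ)/def2-TZVP and 25.5 kcal/mol at ωB97M-V/def2-TZVP. The blind forecast of 24.0 kcal/mol for the barrier in electronic energy above the reactant at its lowest located minimum at ωB97M-V/def2-TZVP//B3LYP-D3(BJ)/def2-SVP in the gas phase turned out 1.5 kcal/mol too low, which counts as a hit.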